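What happens when hydrazine meets this imino amide, and how do I size up the barrier of such a step?

Let us take the groups at the reacting atoms as drawn in `[H]/N=[CH:8]\[C:3](N)=O.N[NH2:9]>>N[CH:3]=O.[H]/N=[CH:8]\[NH:9]N`. C3 is a carbonyl carbon with a double bond to oxygen and an amino group on it, C8 is its neighbour and bears one hydrogen and a double bond to a nitrogen, and N9 is one nitrogen of hydrazine, with H9 on it.

What changes in this step is this: a carbon-hydrogen bond forms, a carbon-nitrogen bond forms, a carbon-carbon bond breaks and a hydrogen-nitrogen bond breaks; the class of this step holds steps that start from two molecules, taken from a public data set and computed anew, that share one pattern of such changes with it.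

In the steps of one class the same bonds change and the same ones share an atom; the members have at most 10 non-hydrogen atoms.

Now the step itself, patiently. The first molecule, `[H]/N=[CH:8]\[C:3](N)=O`, has an amide carbon and an imine carbon in one chain, and C3-C8 is the single bond that joins them. The second molecule, `N[NH2:9]`, is hydrazine: two nitrogens joined by a single bond, with two hydrogens on each. Both molecules are neutral. C3-C8 breaks, which parts the amide carbon from the imine carbon. N9-H9 breaks on the hydrazine side. C3-H9 forms at the amide carbon, and C8-N9 forms at the imine carbon. At the saddle point, C3, C8, N9 and H9 make up a ring of four atoms. In the products, C3 now bears the former H9 in formamide, `NC=O`, and C8 now bears N9 in `[H]/N=[CH:8]\[NH:9]N`, where N9 has one hydrogen and its nitrogen neighbour.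

Both barriers count from the separated molecules, at B3LYP-D3(BJ)/def2-SVP, with geometries and harmonic frequencies of that level, as ideal gases at 298.15 K and 1 atm each; in this class two molecules meet at the saddle point.

A free energy of activation holds more than the electronic barrier: the changes in zero-point energy and thermal enthalpy, and the entropy change times minus the temperature.

A correction of +10.7 kcal/mol leads from this step's barrier of 56.2 kcal/mol in electronic energy to 66.9 kcal/mol in free energy.

The entropy term alone comes to +11.6 kcal/mol: at the saddle point two molecules move as one unit, and free motion has turned into vibration.

Among 88 steps of this class the correction runs from +8.3 kcal/mol to +11.2 kcal/mol in four cases of five, with +9.7 kcal/mol as its median; the step told here lies inside that range.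

With only the electronic barrier of a further step in hand: add 9.7 kcal/mol, keep 1.5 kcal/mol as margin; at least four of five counted steps lay inside.

Here: 56.2 kcal/mol plus 9.7 kcal/mol makes 65.9 kcal/mol, against 66.9 kcal/mol computed: 1.0 kcal/mol apart, inside the margin.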